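`C[C@@H:6]([C:9]#N)/[C:3](N)=[N:7]/N`

Two bonds carry this rearrangement: N7-C9 forms and C6-C9 breaks. In the reactant `C[C@@H:6]([C:9]#N)/[C:3](N)=[N:7]/N` the cyano carbon C9 is attached to C6, a carbon that also bears a methyl group and a hydrogen. C6 is joined to C3, and C3 holds an amino group and a double bond to N7, which in turn carries a second amino group. In the product `C/[CH:6]=[C:3](\N)[N:7](N)[C:9]#N` the cyano group stands on N7. Along the way C6-C3 rises to a double bond and C3-N7 drops to a single bond. The cyano group thus moves across three atoms, from C6 past C3 to N7, and at the saddle point the reacting atoms C6, C3, N7 and C9 form a ring of four atoms.

The saddle point and the minima on both sides of it were optimised at B3LYP-D3(BJ)/def2-SVP in the gas phase; the two further levels considered are single points on those geometries. What is open is a matter of numbers. How high is the climb to this four-membered arrangement? By how much does the answer move when the level is exchanged while the geometries stay as they are? On the convention of the energies, what follows is electronic energy at B3LYP-D3(BJ)/def2-SVP in the gas phase wherever nothing else is named, with each barrier counted from the minimum at the reactant end of the path.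

The shifts come before the absolute values. For the level that stands next to the geometry's own by name, the calculation finds that in electronic energy in the gas phase, the change from B3LYP-D3(BJ)/def2-SVP to B3LYP/def2-SVP//B3LYP-D3(BJ)/def2-SVP moves the barrier, counted from the minimum at the reactant end of the path, by 0.4 kcal/mol, which counts as about the same. For the remaining level, the calculation finds that in electronic energy in the gas phase, the change from B3LYP-D3(BJ)/def2-SVP to M06-2X/def2-TZVP//B3LYP-D3(BJ)/def2-SVP raises the barrier, counted from the minimum at the reactant end of the path, by 5.5 kcal/mol.

With the shifts stated, the barriers themselves can be set side by side in the same order of levels. According to the calculations, the barrier in electronic energy above the minimum at the reactant end of the path in the gas phase, always with the saddle point and the minima on both sides as optimised at B3LYP-D3(BJ)/def2-SVP, comes to 55.1 kcal/mol at B3LYP-D3(BJ)/def2-SVP, 54.7 kcal/mol at B3LYP/def2-SVP and 60.6 kcal/mol at M06-2X/def2-TZVP.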